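The rings of molecule A, `O=S(=O)(Nc1ccncn1)c1c[cH:2][c:4]2c(cc[cH:1][c:7]2-[c:3]2[c:6](C3=CCNCC3)cc(C(F)(F)F)c[cH:8]2)c1`, are a naphthalene and a benzene ring, joined by the single bond C7-C3. The far ring of the naphthalene carries a sulfonyl group, and the sulfonyl nitrogen bears a pyrimidine ring. The benzene ring carries a trifluoromethyl group and a tetrahydropyridine ring whose own nitrogen bears a hydrogen. Next to the axis of molecule A, C6 bears an alkene or imine carbon, C8 bears a hydrogen, C4 belongs to a fused ring and C1 bears a hydrogen. The energies and coordinates were produced by a neural network potential, OrbMol v2.

The task is the same for each structure: find the axis, name the atoms beside it, and pair them across it. Molecule B, `Cn1c2c(=O)[nH]cc[c:9]2[c:11](-[c:12]2[cH:13]ccc[c:14]2[NH:10]CC2CC2)[cH:16]1`, joins a benzene ring to the pyrrole of a fused pyrrole and pyridone pair through the single bond C12-C11. The pyrrole nitrogen carries a methyl group, the pyridone ring holds a carbonyl group beside a ring nitrogen with its hydrogen, and the amine on the benzene ring carries a cyclopropylmethyl group. Next to the axis of molecule B, C13 bears a hydrogen, C14 bears a nitrogen substituent, C16 bears a hydrogen and C9 belongs to a fused ring.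

Molecule C, `Cc1cn([C@H]2C[C@H:25]([n:24]3nn[cH:19][c:17]3-[c:20]3[c:21]4ccccc4cc[cH:23]3)[C@@H](CO)O2)c(=O)[nH]c1=O`, joins a naphthalene to a triazole through the single bond C17-C20. The triazole carries an oxygen-containing sugar ring, and that ring in turn holds a hydroxymethyl group and a thymine base. Next to the axis of molecule C, C21 belongs to a fused ring, C23 bears a hydrogen, N24 bears a branched alkyl carbon and C19 bears a hydrogen. In each the step is a rotation around the bond that joins two aromatic rings, through the flat form.

Every bond present at the outset stays in place at the finish, and the change lies in the arrangement in space. On each drawing the atoms beside the axis meet in pairs along its edges, and the labels name those pairs. Going through the plane brings C4 of molecule A past C8 and C1 past C6. At the outset the twist about C7-C3 of molecule A is about 60°, at the top 9°, at the finish about 65°. Hydrogens sit on these edges as well, and each takes the number of the atom that bears it. At the top, where C4 of molecule A meets C8, H2···H8 is down to 1.68 Å.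

The fused partner of the benzene ring comes next. At the top C14 of molecule B faces C16 and C13 faces C9. At the top the angle between the two ring planes of molecule B comes to 7°; it is about 50° at the outset and about 65° at the finish. On the edge where C14 of molecule B faces C16, the closest contact at the top is H10···H16 at 1.86 Å.

The sugar-bearing triazole is the last case. In the flat form of molecule C N24 lines up with C23, and C19 with C21. The angle between the two ring planes of molecule C is about 75° at the outset, 4° at the top and about 70° at the finish. At the top, where N24 of molecule C meets C23, H25···H23 is down to 1.72 Å. The group joined through C25-N24 of molecule C turns as well. The potential imitates ωB97M-V with def2-TZVPD.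

How do the barriers rank across the series? Energies are gas-phase electronic energy, measured from the starting form. The list opens with an 8.2 kcal/mol barrier for molecule B. A single starting conformer stands behind each barrier. Next comes a barrier of 13.7 kcal/mol for molecule C, and the list ends with a climb of 24.3 kcal/mol to the saddle point for molecule A. Set side by side, these figures give the ranking. Ranked by rising barrier: molecule B, molecule C, molecule A. The finishing forms have their own energies on the same scale. The step of molecule A ends 3.3 kcal/mol above its start. The end minus the start of molecule B comes to 0.9 kcal/mol, and the two count as level. These molecules differ in more than the groups next to the axis. The end of molecule C lies 1.5 kcal/mol above the start. One way over the top was computed per molecule, and others may exist.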